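The question is which bonds change in `Cc1cccc([C:5]#[N+:3][S-:2])c1.CO[C:1]#[CH:6]>>CO[c:1]1[c:5](-c2cccc(C)c2)[n:3][s:2][cH:6]1`, how far each has come at the transition state, and how high the barrier is.

As drawn, C5 carries an aryl ring with a methyl group and is triply bonded to N3. N3 bears S2, with a formal positive charge on N3 and a formal negative charge on S2. In the other molecule, C1 carries a methoxy group through its oxygen, C6 carries a hydrogen, and a triple bond joins the two. Partner A is `Cc1cccc([C:5]#[N+:3][S-:2])c1`, which bears S2, N3 and C5, and partner B is `[CH:6]#[C:1]OC`, which bears C1 and C6.

The step drawn here, read from left to right, is a 1,3-dipolar cycloaddition of a nitrile sulfide to an alkyne.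

Two bonds form, C5-C1 and S2-C6. The triple bonds C5-N3 and C1-C6 become ring bonds. The product as drawn holds a five-membered ring.

From these structures, the forecaster reasoned that the methoxy group would make C6 the nucleophilic end of the alkyne. It argued, mistakenly, that S2 would hold a large share of the low-lying empty orbital of the dipole; in a nitrile sulfide that orbital is larger on the carbon, and the sulfur is the nucleophilic end. The forecaster concluded that the contact between C6 and S2 would drive the approach. It reasoned that S2-C6 would therefore be further along at the transition state than C5-C1. The aryl ring on C5 should slow progress at that end. The forecaster expected S2-C6 to stay long in absolute distance because of the size of sulfur, and it expected C5-C1 to sit a little shorter. The height of the barrier should come from the loss of linearity in the dipole and from the uneven growth of the two bonds.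

What does the saddle point look like? The optimised structure has 2.31 Å for C5-C1 and 2.75 Å for S2-C6 at the transition state. On the carbon-carbon contact, the forecast of 2.35 Å for C5-C1 is 0.04 Å longer than the calculated value and counts as a hit. The forecast of 2.45 Å for S2-C6 is 0.30 Å shorter than the calculated value. For comparison, the finished ring has a C5-C1 distance of 1.45 Å at the product end of the path and an S2-C6 distance of 1.73 Å.

How far has each bond come? The charges are IAO charges and the bond orders are of Wiberg's kind, in the IAO basis, at B3LYP-D3(BJ)/def2-SVP. In these terms, the bond order of C5-C1 at the transition state, 0.22, and that of S2-C6, 0.23, are about the same. C5-C1 has covered 19% of the way to its product bond order at the transition state, and S2-C6 has covered 20% of the way to its product bond order. The calculation assigns the step a synchronicity of 0.99 at the transition state. The blind forecast that S2-C6 would be further along than C5-C1 at the transition state does not hold: S2-C6 and C5-C1 are about equally far along at the transition state. The other two bonds stand at a bond order of 2.16 for C5-N3 at the transition state and a bond order of 2.50 for C1-C6. The transition state is early, and along the path the bonds change in one stage.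

How high is the barrier? Unless something else is named, an energy here is an electronic energy at ωB97M-V/def2-TZVP on geometries from B3LYP-D3(BJ)/def2-SVP in the gas phase, and a barrier is counted from the complex of the two partners. The calculation gives a 19.7 kcal/mol barrier in electronic energy above the complex of the two partners at ωB97M-V/def2-TZVP//B3LYP-D3(BJ)/def2-SVP in the gas phase. The blind forecast of 13.0 kcal/mol for the barrier in electronic energy above the complex of the two partners at ωB97M-V/def2-TZVP//B3LYP-D3(BJ)/def2-SVP in the gas phase lies 6.7 kcal/mol under the calculated value.

Where does the step end? It ends with a reaction energy of -84.4 kcal/mol in electronic energy between the minima at the two ends of the path at ωB97M-V/def2-TZVP//B3LYP-D3(BJ)/def2-SVP in the gas phase.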